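The drawing comes first: `C[C:9]([CH3:5])=[C:2](C)[C:6](c1ccc(Br)cc1)=[O:7]>>C[C:9](=[CH2:5])/[C:2](C)=[C:6](/c1ccc(Br)cc1)[OH:7]`. At first sight the forecaster pictured one hydrogen crossing from a methyl group over to the carbonyl oxygen.

Read the drawing atom by atom. C5 is a methyl carbon on C9, and C9 also carries a second methyl group. C9 is double-bonded to C2, which bears another methyl group and the carbonyl carbon C6. C6 holds O7 and a bromophenyl ring. On the right of the arrow, H5-C5 breaks and H5-O7 forms. C5-C9 rises to a double bond and C9-C2 drops to a single bond. C2-C6 rises to a double bond and C6-O7 drops to a single bond.

The step drawn here, read from left to right, is a [1,5] sigmatropic shift of hydrogen from a methyl group, cis to the carbonyl group, to the oxygen of an enone or enal, giving a dienol.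

The forecaster reasoned that the hydrogen must bridge two atoms that are not bonded to each other, and that this bridging should be the source of the barrier. It expected the bromophenyl ring and the methyl groups to act mostly as spectators. The forecaster reasoned that the step should cost energy overall. It argued that a ketone carbonyl is worth more than a carbon-carbon double bond plus an enol hydroxyl. It judged that the conjugated diene of the product would not make up for that. From this cost it concluded that the transition state should lie past the midpoint. The forecaster expected the breaking carbon-hydrogen bond to be considerably stretched at that point, and it expected the forming oxygen-hydrogen bond to be fairly short.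

Now to the calculation. Its saddle point has a single imaginary frequency of 1746i cm-1, and the path has a single stage. Within that motion, of the stretching of the two forming and breaking bonds in the imaginary mode, H5-O7 makes up 55%.

The hydrogen in flight comes next. On its carbon side, the optimised structures show H5-C5 at 1.09 Å at the reactant end of the path and H5-C5 at 1.38 Å at the transition state. The forecast of 1.40 Å for H5-C5 was 0.02 Å too long, which counts as a hit. For the incoming bond to oxygen, the computed path has H5-O7 at 0.97 Å at the product end of the path and H5-O7 at 1.24 Å at the transition state. The forecast of 1.25 Å for H5-O7 was 0.01 Å too long, which counts as a hit.

How high is the climb? What follows is electronic energy at ωB97M-V/def2-TZVP on geometries from B3LYP-D3(BJ)/def2-SVP in the gas phase, with each barrier counted from the minimum at the reactant end of the path, wherever nothing else is named. A first check concerns the surroundings of the molecule. Here at B3LYP-D3(BJ)/def2-SVP, in electronic energy, the SMD (solvation model based on density) continuum model of acetonitrile in place of the gas phase moves the barrier, counted from the reactant at its lowest located minimum, by 0.8 kcal/mol: the two values count as about the same. The other medium tried gives a like answer: at B3LYP-D3(BJ)/def2-SVP, in electronic energy, the SMD (solvation model based on density) continuum model of toluene in place of the gas phase moves the barrier, counted from the reactant at its lowest located minimum, by 0.5 kcal/mol: the two values count as about the same. Back to the isolated molecule and a range of methods: with the saddle point and the minima on both sides kept as optimised at B3LYP-D3(BJ)/def2-SVP, the barrier in electronic energy above the minimum at the reactant end of the path in the gas phase comes to 27.9 kcal/mol at B3LYP-D3(BJ)/def2-SVP, 31.9 kcal/mol at B3LYP/6-31G(d), 31.2 kcal/mol at M06-2X/def2-TZVP, 30.4 kcal/mol at ωB97X-D/def2-SVP and 31.8 kcal/mol at ωB97M-V/def2-TZVP. The blind forecast of 33.0 kcal/mol for the barrier in electronic energy above the minimum at the reactant end of the path at ωB97M-V/def2-TZVP//B3LYP-D3(BJ)/def2-SVP in the gas phase was 1.2 kcal/mol too high, which counts as a hit. For the step as a whole, the calculation has a reaction energy of 10.6 kcal/mol between the minima at the two ends of the path, in electronic energy at ωB97M-V/def2-TZVP//B3LYP-D3(BJ)/def2-SVP in the gas phase.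

That leaves the question of how far the bonds have come at the top of the climb. By bond order is meant the Wiberg bond order in the IAO basis, by charge the IAO charge, at B3LYP-D3(BJ)/def2-SVP. The two bonds to the migrating hydrogen show an H5-O7 bond order of 0.42 at the transition state and an H5-C5 bond order of 0.44. In the carbon chain, the saddle point carries a C5-C9 bond order of 1.37 and a C9-C2 bond order of 1.35. Toward the oxygen end, the same structure has a C2-C6 bond order of 1.35 and a C6-O7 bond order of 1.37.

Charges on the three atoms at the centre of the transfer are worth a look. The hydrogen on the move appears as H5 with a charge of 0.15 e at the reactant end of the path and H5 with a charge of 0.27 e at the transition state. The carbon it leaves appears as C5 with a charge of -0.39 e at the reactant end of the path and C5 with a charge of -0.46 e at the transition state. The oxygen that receives it appears as O7 with a charge of -0.42 e at the reactant end of the path and O7 with a charge of -0.45 e at the transition state.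

Progress along the path can be put in figures. H5-C5 has covered 56% of the way to its product bond order, and H5-O7 has covered 51% of the way to its product bond order. Read side by side, H5-C5 and H5-O7 are about equally far along at the transition state. Over both bonds, the two forming and breaking bonds have made 54% of their change in bond order on average at the transition state, and the calculation adds a synchronicity of 0.95 at the transition state. The blind forecast that the transition state would be late does not hold: the saddle point is central.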